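Let us put the step on the board: `O(C[CH:6]=[CH2:5])c1[c:1]c2C3COC(=O)C=3CC[C@@H](C)c2cc1C>>Cc1cc2[C@@H](CCC3=C(COC3=O)c2[c:1]2c1OC[CH:6][CH2:5]2)C`. C1 is an aromatic ring carbon with an open valence. One of its ring neighbours carries the ether oxygen of the allyl group, and the other carries a carbon of the double bond in the lactone ring. C5 is the terminal methylene of that allyl group, and C6 is the inner alkene carbon, joined to the methylene on the oxygen. As drawn, C5-C1 forms and C5-C6 becomes a single bond. The change drawn is a closure of a six-membered ring by an aryl radical at an allyl group.

What should we look for at the transition state? The forecaster reasoned that an aryl radical is very reactive. It reasoned that swapping the weak alkene pi bond for a strong carbon-carbon bond should give an early transition state with a long forming bond. The forecaster thought that the short link through the oxygen and the methylene should add some cost to the barrier. Freezing the rotors of the allyl chain should add some free energy as well. The ring constraint was thought by the forecaster to compress the forming bond slightly.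

Now the new bond. The computed saddle point shows C5-C1 measuring 2.25 Å at the saddle point. The forecast of 2.30 Å for C5-C1 was 0.05 Å too long. For comparison we have C5-C1 measuring 1.51 Å at the product end. Next comes the alkene bond, where the calculation yields a C5-C6 separation of 1.32 Å at the path's reactant end, C5-C6 at 1.35 Å in the transition state and C5-C6 at 1.49 Å at the path's end.

How high is the climb? For the energies, the zero is the path's first minimum, with gas-phase free energy (low modes after Grimme, 298 K, 1 atm). Both geometries and energies were taken from a neural network potential named OrbMol v2. The calculation puts the step at a 10.7 kcal/mol barrier. The blind forecast of 9.0 kcal/mol for the barrier turned out 1.7 kcal/mol too low. For the step as a whole we have a reaction energy that comes to -28.4 kcal/mol from one end of the path to the other. The barrier is that of one starting conformer. The potential mimics ωB97M-V with def2-TZVPD.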